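`C[S:4]C.C1CCC([CH2:6][F:9])C1`

Two bonds to keep in view, S4-C6 and C6-F9, in `C[S:4]C.C1CCC([CH2:6][F:9])C1>>C[S+:4](C)[CH2:6]C1CCCC1.[F-:9]`: S4-C6 forms and C6-F9 breaks. As drawn, from left to right, this step is a bimolecular alkylation of a sulfide by an alkyl halide to a sulfonium salt.

The alkyl halide carries a five-membered carbon ring. C6 is the methylene carbon attached to that ring and holds F9 on the left; S4 carries two methyl groups. On the right S4 has three carbons on it and a formal positive charge, and F9 stands alone as fluoride with a formal negative charge. Neutral molecules go in, a pair of ions comes out.

One saddle point connects these two ends, and what I want to pin down is what "the barrier" of that one saddle point means. How high is it above the separated molecules? What does that number turn into once zero-point energy, enthalpy and free energy replace the bare electronic energy? Does the low-mode treatment or the standard state move it, and by how much? And with the geometries held, what do the other functionals give?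

Convention first, for my own later reading: what follows is electronic energy at ωB97M-V/def2-TZVP on geometries from B3LYP-D3(BJ)/ma-def2-SVP (with p functions on hydrogen) in a conductor-like polarizable continuum model of acetonitrile wherever nothing else is named, with each barrier counted from the separated molecules; the geometries were optimised in that medium too.

The reference for everything below is a barrier in electronic energy above the separated molecules at ωB97M-V/def2-TZVP//B3LYP-D3(BJ)/ma-def2-SVP (with p functions on hydrogen) in a conductor-like polarizable continuum model of acetonitrile that comes to 34.6 kcal/mol. Zero-point energy comes next, and the step shows a barrier in electronic energy with zero-point energy above the separated molecules at ωB97M-V/def2-TZVP//B3LYP-D3(BJ)/ma-def2-SVP (with p functions on hydrogen) in a conductor-like polarizable continuum model of acetonitrile that comes to 34.4 kcal/mol.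

The enthalpy of activation is the enthalpy difference between the saddle point and the starting molecules, meaning electronic energy with the zero-point, thermal and pressure-volume terms included. For this step the calculation has a barrier in enthalpy above the separated molecules at ωB97M-V/def2-TZVP//B3LYP-D3(BJ)/ma-def2-SVP (with p functions on hydrogen) in a conductor-like polarizable continuum model of acetonitrile that comes to 34.5 kcal/mol.

Now free energy, with its variants kept apart. The harmonic treatment gives a barrier in free energy (harmonic, 1 atm) above the separated molecules at ωB97M-V/def2-TZVP//B3LYP-D3(BJ)/ma-def2-SVP (with p functions on hydrogen) in a conductor-like polarizable continuum model of acetonitrile that comes to 45.9 kcal/mol. Treating the low modes after Grimme gives a barrier in free energy (low modes after Grimme, 1 atm) above the separated molecules at ωB97M-V/def2-TZVP//B3LYP-D3(BJ)/ma-def2-SVP (with p functions on hydrogen) in a conductor-like polarizable continuum model of acetonitrile that comes to 46.5 kcal/mol. Then the standard state gets switched. The harmonic version becomes a barrier in free energy (harmonic, 1 M) above the separated molecules at ωB97M-V/def2-TZVP//B3LYP-D3(BJ)/ma-def2-SVP (with p functions on hydrogen) in a conductor-like polarizable continuum model of acetonitrile that comes to 44.0 kcal/mol. The Grimme version becomes a barrier in free energy (low modes after Grimme, 1 M) above the separated molecules at ωB97M-V/def2-TZVP//B3LYP-D3(BJ)/ma-def2-SVP (with p functions on hydrogen) in a conductor-like polarizable continuum model of acetonitrile that comes to 44.6 kcal/mol.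

Next, the level of theory. With the saddle point and the minima on both sides kept as optimised at B3LYP-D3(BJ)/ma-def2-SVP (with p functions on hydrogen), the barrier in electronic energy above the separated molecules in a conductor-like polarizable continuum model of acetonitrile comes to 28.0 kcal/mol at B3LYP-D3(BJ)/ma-def2-SVP (with p functions on hydrogen), 29.2 kcal/mol at B3LYP-D3(BJ)/def2-TZVP, 37.2 kcal/mol at M06-2X/def2-TZVP, 32.8 kcal/mol at PBE0-D3(BJ)/def2-TZVP and 34.6 kcal/mol at ωB97M-V/def2-TZVP.

Where does the step lead? It has a 7.5 kcal/mol reaction energy in electronic energy between the minima at the two ends of the path at B3LYP-D3(BJ)/ma-def2-SVP (with p functions on hydrogen) in a conductor-like polarizable continuum model of acetonitrile. It also has an 11.8 kcal/mol reaction energy in electronic energy between the minima at the two ends of the path at ωB97M-V/def2-TZVP//B3LYP-D3(BJ)/ma-def2-SVP (with p functions on hydrogen) in a conductor-like polarizable continuum model of acetonitrile.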